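`FC[C:2](CF)=[O+:9][O-:3].FC(F)C[OH:8]`

Three bonds define this case: C2-O8 and O3-H8 have to form, and O8-H8 has to break, in the reaction `FC[C:2](CF)=[O+:9][O-:3].FC(F)C[OH:8]>>FC[C:2](CF)([O:9][OH:3])[O:8]CC(F)F`. The step drawn here, read from left to right, is an addition of the O-H bond of a single water or alcohol molecule across a carbonyl oxide, computed in the gas phase.

The carbonyl oxide, `[O-:3][O+:9]=[C:2](CF)CF`, carries two fluoromethyl groups on C2. C2 is joined by a double bond to O9, which bears the formal positive charge, and O9 is joined to the terminal oxygen O3, which bears the formal negative charge. The alcohol, `[OH:8]CC(F)F`, holds H8 on O8, and O8 also carries a difluoroethyl group. In the product as drawn, `[OH:3][O:9][C:2](CF)(CF)[O:8]CC(F)F`, C2 has four single bonds, to the two fluoromethyl carbons, to O9 and to O8. O3 now holds the former H8 and stays bonded to O9, and the formal charges of the carbonyl oxide are gone. C2-O9 drops to a single bond. C2 is thus the atom that receives O8, and O3 is the atom that receives H8.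

What the drawing leaves open is how these bonds change along the path, how high the path climbs, and where its highest point lies. Throughout, the level is B3LYP-D3(BJ)/def2-SVP in the gas phase, the energies are given in electronic energy and a barrier is counted from the complex of the two partners, unless something else is named. By bond order is meant the Wiberg bond order in the IAO basis, by charge the IAO charge.

The atoms to look at on the climb are H8, with its distances to O8 and O3, and C2, with its distance to O8. In the calculation, at 24% of the stretch of the path in which the bonds change, the electronic energy at B3LYP-D3(BJ)/def2-SVP in the gas phase is 9.3 kcal/mol above the complex of the two partners, with C2-O8 at 2.10 Å (bond order 0.25), O3-H8 at 1.45 Å (0.27), O8-H8 at 1.06 Å (0.61).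

Where does the transition state lie on the path? The transition state comes at 30% of the stretch of the path in which the bonds change. How high does it stand? The calculation gives a barrier of 9.7 kcal/mol above the complex of the two partners, in electronic energy at B3LYP-D3(BJ)/def2-SVP in the gas phase. Set beside it is a barrier of 10.9 kcal/mol above the complex of the two partners, in electronic energy at ωB97M-V/def2-TZVP//B3LYP-D3(BJ)/def2-SVP in the gas phase. How far have the forming and breaking bonds come at that point, by bond order? The three forming and breaking bonds have made 29% of their change in bond order at the transition state, on average: by that measure (under 40% early, over 60% late) it is early; where it lies on the way, in per cent of the stretch, is another measure. How do O3-H8 and O8-H8 stand against each other at the transition state? At the transition state, O3-H8 and O8-H8 are about equally far along.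

Do these two bonds change together or one after the other along the path? Along the path O3-H8 and O8-H8 change together. And where does C2-O8 reach its midpoint? C2-O8 is half changed at 40% of the stretch of the path in which the bonds change. Along the path the bonds change in one stage.

The same three labels, C2-O8, O3-H8 and O8-H8, are the ones to read beyond the transition state. There, at 76% of the stretch of the path in which the bonds change, the electronic energy at B3LYP-D3(BJ)/def2-SVP in the gas phase is 13.4 kcal/mol below the complex of the two partners, with C2-O8 at 1.61 Å (bond order 0.79), O3-H8 at 0.99 Å (0.76), O8-H8 at 1.69 Å (0.11). From the point at 76% of that stretch the energy has 13.6 kcal/mol yet to fall to the minimum at the product end of the path. The step comes out with a -27.0 kcal/mol reaction energy between the minima at the two ends of the path, in electronic energy at B3LYP-D3(BJ)/def2-SVP in the gas phase.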